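`[Pd:3](<-[P:1](C(C)(C)C)(C(C)(C)C)c1c(-c2ccccc2)cccc1)([C@@H:2]([CH2:5]c1noc(c1)-c1csc(n1)NC(C(=O)OCCOCC)=O)C(OC)=O)[Cl:6]`

The organic partner is an alkyl chain held to Pd3 through C2, which carries a methyl ester; the neighbouring C5 carries H5 and an isoxazole ring, and that ring leads through a thiazole to an oxamate chain ending in an ethoxyethyl ester. The step reads as follows: `[Pd:3](<-[P:1](C(C)(C)C)(C(C)(C)C)c1c(-c2ccccc2)cccc1)([C@@H:2]([CH2:5]c1noc(c1)-c1csc(n1)NC(C(=O)OCCOCC)=O)C(OC)=O)[Cl:6]>>[PdH:3]<-1([Cl:6])(<-[P:1](C(C)(C)C)(C(C)(C)C)c2ccccc2-c2ccccc2)<-[CH:2](C(=O)OC)=[CH:5]1c1cc(-c2nc(sc2)NC(=O)C(=O)OCCOCC)on1`

The change drawn is a beta-hydride elimination at palladium. In the starting complex Pd3 holds a biphenylyl di-tert-butylphosphine and chloride. A neural network potential named OrbMol v2 gave structures and energies. At the start H5 and C5 are held by Pd3 in an agostic contact that is not drawn. This is one step of the cycle, from a complex treated as already formed. By the drawing, Pd3-H5 forms, and C5-H5 breaks; C5 joins Pd3 as part of the bound alkene.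

A blind forecast preceded the calculation, with the drawing, the type of step and a note on the start in hand, and no number. The forecaster took the agostic contact to have paid the cost of opening a site before the count began, leaving only a hydrogen shift from carbon to metal inside a tight ring, which it judged cheap. It reasoned that the large phosphine held the metal at low coordination, kept the contact tight, and, acting from the opposite side, weakened the Pd3-C2 bond and helped that carbon slide toward a side-on hold. Chloride opposite H5 seemed a good partner, a weak donor that let the Pd3-H5 bond strengthen early. The ester on C2 looked likely to make that carbon enolate-like and to pull electron density away, adding a little to the barrier, while the isoxazole on C5 was thought to conjugate with the growing double bond and offset part of that penalty. The thiazole and the oxamate chain were judged spectators. The forecaster settled on a small barrier and a saddle fairly late in hydrogen transfer, with Pd3-H5 close to a finished hydride and C5-H5 substantially stretched.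

OrbMol v2 was fitted to ωB97M-V/def2-TZVPD, and a small network taught at this level on like steps corrected its electronic energies. Zero-point energy is left out of the electronic energies, while a hydrogen moves in this step. The measure is gas-phase electronic energy, from the starting form. The step requires a climb of 4.3 kcal/mol to the saddle point. One starting conformer stands behind the barrier. The guess for the barrier, 6.0 kcal/mol, proved 1.7 kcal/mol too high. End minus start comes to -0.6 kcal/mol, and the two count as level.

Turning to the geometries, the hydrogen in transit comes first. Before the step C5-H5 is 1.19 Å, at the transition state 1.67 Å. The guess for C5-H5 in the transition state, 1.50 Å, turned out 0.17 Å too short. Pd3-H5 is 1.56 Å in the transition state and 1.52 Å after the step. The guess of 1.60 Å for Pd3-H5 at the saddle came out 0.04 Å too long. Before the step Pd3-C5 is 2.31 Å, at the transition state 2.24 Å. Pd3-C2 measures 2.15 Å at the saddle, against 2.03 Å before the step and 2.32 Å after the step, and C2-C5 comes to 1.40 Å in the transition state, against 1.48 Å before the step and 1.36 Å after the step. Pd3-P1 goes from 2.40 Å before the step to 2.34 Å at the saddle point and to 2.27 Å after the step, while Pd3-Cl6 is 2.34 Å before the step, 2.39 Å at the saddle and 2.42 Å after the step. On Pd3, C2 lies opposite P1 at the start and the former H5 opposite Cl6 at the end; rearranged forms were left out. The bound alkene ends with its two groups on one side of the double bond.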